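The reaction as drawn, `C/[N:7]=[C:9](\CC#N)[O:1][C:8](C)=O>>C[N:7]([C:9](CC#N)=[O:1])[C:8](C)=O`, has a methyl group on N7, a cyanomethyl group on C9, and an acetyl group whose carbonyl carbon, C8, is bonded to O1. The step drawn here, read from left to right, is a Mumm rearrangement. In the reactant, C9 has three attachments: a double bond to N7, a single bond to O1 and a single bond to the methylene carbon of the cyanomethyl group. N7 carries its methyl group beside that double bond and has no hydrogen. O1 bridges C9 and C8, and C8 bears, besides O1, a methyl group and a doubly bonded oxygen. The drawn geometry of the double bond places the methyl group on N7 and the cyanomethyl group on C9 on the same side. Neither species holds a ring, and neither carries a formal charge. The atoms C8, O1, C9 and N7 form an open chain in the reactant, with C8 and N7 at its two ends. The two species are isomers: the acetyl group changes its attachment from O1 to N7. The N7-C8 bond forms and the O1-C8 bond breaks. C9-O1 rises to a double bond, and C9-N7 drops to a single bond. The product `C[C:8](=O)[N:7](C)[C:9](=[O:1])CC#N` is an imide: N7 now bears the methyl group and two acyl carbons, C8 and C9, and O1 is the carbonyl oxygen of C9. Geometries from B3LYP-D3(BJ)/def2-SVP; on them electronic energies in the gas phase, barriers from the reactant at its lowest located minimum. This step's barrier is 23.7 kcal/mol at M06-2X/def2-TZVP and 21.2 kcal/mol at ωB97M-V/def2-TZVP: it moves by -2.5 kcal/mol. In its class, 110 steps computed alike, the same change comes to -2.6 kcal/mol in the median and to between -2.9 kcal/mol and -2.1 kcal/mol in eight of ten: this step lies inside that span. For a next step of this class computed alike: add the class's median to the barrier at M06-2X/def2-TZVP and allow for 0.5 kcal/mol: in eight of ten or more of these steps the sum lay that near the barrier at ωB97M-V/def2-TZVP. On this step itself 23.7 kcal/mol with the median added gives 21.1 kcal/mol, 0.1 kcal/mol from the 21.2 kcal/mol at ωB97M-V/def2-TZVP: within that allowance; without the median added the miss is 2.5 kcal/mol; this step is itself among the 110 steps counted.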